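Which bonds have to be made and broken in `C[N+:3](=[CH2:8])[N-:4]C(=O)C(F)(F)F.Fc1cc(F)cc([C:2]#[CH:7])c1>>C[N:3]1[CH2:8][C:2](c2cc(F)cc(F)c2)=[CH:7][N:4]1C(=O)C(F)(F)F`, and what stands at the reacting atoms on each side?

The step drawn here, read from left to right, is a 1,3-dipolar cycloaddition of an azomethine imine to an alkyne.

The answer starts from the two bonds marked by the labels: C8-C2 forms between the methylene carbon of the azomethine imine and the alkyne carbon that bears the aryl ring, and N4-C7 forms between the negatively charged nitrogen and the alkyne carbon that bears hydrogen. C8-N3, a double bond on the left, drops to a single bond. C2-C7, a triple bond on the left, is a double bond on the right. No pair of bonded atoms comes apart, and the drawing therefore has two bonds to make and none to break outright.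

The left side holds two molecules. In the azomethine imine, N3 carries a methyl group and the formal positive charge, C8 carries two hydrogens, and N4 carries the formal negative charge and a trifluoroacetyl group, attached through its carbonyl carbon. The second molecule is a terminal alkyne: C7 carries one hydrogen, and C2 carries a phenyl ring with a fluorine at each of the two positions meta to the alkyne.

The right side holds one molecule, with no formal charges on it. It contains a new five-membered ring that runs N3, C8, C2, C7, N4 and back to N3.

The comparison is of electronic energies in the gas phase; by reaction energy is meant the difference between the separate, relaxed molecules of the two sides; the two levels differ in how the energy is computed, not in the structures: the geometries are those of B3LYP-D3(BJ)/def2-SVP. This step's reaction energy reads -62.3 kcal/mol at B3LYP-D3(BJ)/def2-SVP and -53.5 kcal/mol at B3LYP-D3(BJ)/def2-TZVP: a shift of +8.8 kcal/mol. Among the 448 steps counted for this class, the median shift is +9.2 kcal/mol and eight of ten fall between +8.2 kcal/mol and +10.2 kcal/mol; this step is among those counted and lies inside that span. On a further step of the class, add 9.2 kcal/mol to the value at B3LYP-D3(BJ)/def2-SVP, and the result estimates that step's reaction energy at B3LYP-D3(BJ)/def2-TZVP, with a margin of 1.0 kcal/mol, that span's farthest reach from its median; that margin is on the change of level alone. Worked on this step, -62.3 kcal/mol plus 9.2 kcal/mol makes -53.1 kcal/mol; the value computed at B3LYP-D3(BJ)/def2-TZVP is -53.5 kcal/mol, 0.4 kcal/mol away, inside the margin; taken over unchanged, the value at B3LYP-D3(BJ)/def2-SVP would lie 8.8 kcal/mol from the one at B3LYP-D3(BJ)/def2-TZVP.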